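Start at the reactant end of the path, before any bond has started to change, with two separate molecules. The reaction as drawn is `CCC[C:7]#[N+:6][S-:8].C[C:3](C=O)=[CH2:2]>>CCC[C:7]1=[N:6][S:8][C@@:3](C)(C=O)[CH2:2]1`. The step drawn here, read from left to right, is a 1,3-dipolar cycloaddition of a nitrile sulfide to an alkene.

What are the two molecules at this end? The nitrile sulfide `CCC[C:7]#[N+:6][S-:8]` is an open chain of three reacting atoms: C7 is joined to N6 by a triple bond, and N6 is joined to S8 by a single bond. It carries two formal charges, plus on N6 and minus on S8, and the molecule as a whole is neutral. The alkene `C[C:3](C=O)=[CH2:2]` has its double bond between C2 and C3.

What sits on the reacting atoms? C7 bears a propyl group, an unbranched chain of three carbons. N6 and S8 bear no group at all: each is bonded within the chain alone. On the alkene, C2 is a methylene end with two hydrogens. C3 bears two groups, a methyl group and a formyl group, and it has no hydrogen. The formyl carbon stands directly next to C3, and its oxygen lies one atom further out.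

Which new bonds appear? Two bonds form. C7-C2 joins the propyl-bearing carbon of the nitrile sulfide to the methylene end of the alkene. S8-C3 joins the sulfur to the alkene carbon that bears the methyl and formyl groups.

What becomes of the bonds already there? C2-C3 drops to a single bond. C7-N6 is drawn as a triple bond in the reactant and as a double bond in the product. No bond breaks, and every atom of both reactants is still present in the product.

What stands at the other end of the path? The product is `CCC[C:7]1=[N:6][S:8][C@@:3](C)(C=O)[CH2:2]1`, a single molecule with a ring of five atoms: C7, N6, S8, C3 and C2. It is drawn with no formal charges. C7 keeps its propyl group and now has its double bond to N6. C3 is a stereocentre, bonded to S8, C2, the methyl group and the formyl group, and the product is drawn as one configuration at that carbon. C2 is a methylene group of the ring.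

What shape does the step pass through between these two ends? In the transition state, the formyl group's carbonyl is s-cis to the C2-C3 double bond.

At B3LYP-D3(BJ)/def2-SVP in the gas phase: electronic energies, counted from the complex of the two partners; a bond's progress is the share made of its change in Wiberg bond order between the path's two ends. This step's barrier is 10.2 kcal/mol and its reaction energy -33.1 kcal/mol. The saddle point has C7-C2 at 2.21 Å (bond order 0.28) and S8-C3 at 2.91 Å (bond order 0.16). 23%: so far, on the mean, the two forming bonds have come at the saddle point; over 410 steps of the class, computed alike, the median is 27%, and the middle eight tenths run from 22% to 32%: this step lies at the lower edge of that span, within a point of its end. Halved at the median of their reaction energies, -33.6 kcal/mol, these steps show a median of 26% at the saddle points of the more downhill half and of 29% in the other half: in this class the bonds have come less far at the saddle points of the more downhill steps; this step is of the less downhill half. Beside two other classes computed alike, from the most downhill on, each with its median reaction energy and the median of how far the bonds have come at its saddle points: this step's class, 410 steps: -33.6 kcal/mol, 27%; a rearrangement of an isocyanide to a nitrile, 195 steps: -19.3 kcal/mol, 61%; an ester pyrolysis (syn elimination of an acid from a carboxylic or carbonic ester), 54 steps: +9.6 kcal/mol, 53%. On a next step of this step's class allow for 5 points to either side of the class's median: eight of ten or more of its steps lie within that; less far the more downhill that next step is. B3LYP-D3(BJ)/def2-SVP puts this step's reaction energy too high: on the same geometries ωB97M-V/def2-TZVP gives -41.9 kcal/mol. At ωB97M-V/def2-TZVP the median reaction energy for this step's class would be about -44 kcal/mol in place of -33.6 kcal/mol.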